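The forecaster pictured a small radical meeting a large ring. I set the step down as drawn: `c1cc(cc(c1)[N+](=O)[O-])C(=O)N[c:5]1cc(C(OCC)=O)c[c:6]([cH:2]1)NC(c1cc(ccc1)N)=O.[CH3:1]>>c1c(C(=O)N[C:6]2=CC(=C[C:5]([C@H:2]2[CH3:1])NC(=O)c2cc(ccc2)[N+](=O)[O-])C(OCC)=O)cc(cc1)N`.

I read the labels one at a time. C1 is the methyl carbon. C2 is the ring carbon that carries hydrogen, and it is bonded to C5 and C6. C5 bears the amide with the nitrobenzoyl part. C6 bears the amide with the aminobenzoyl part. The ester group stands on the ring carbon opposite C2. C2-C1 forms. C2-C5 and C6-C2 drop to single bonds. In the product C2 has four neighbours, and the unpaired electron is drawn on C5.

As drawn, the step is an addition of a small carbon radical to a carbon of a six-membered aromatic ring.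

The forecaster reasoned that the ring would pay a price for this attack. It argued that a new carbon-carbon sigma bond and a delocalized radical would repay that price. The forecaster expected the unpaired electron to spread over C5, C6 and the ring carbon bearing the ester. It thought the two amide nitrogens would donate through their lone pairs. It reasoned that the ester would delocalize the spin into its carbonyl. Those effects should bring the barrier somewhat below that of plain benzene. The electron-poor ester and nitrobenzoyl parts should help the methyl radical slightly. The two flanking amides should cost only a small penalty. The forecaster assumed that long-range attraction in the gas phase would also lower the energy of the transition state. It judged the transition state to be early. An early transition state should leave the forming C2-C1 bond long.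

Now I turn to the calculation. The origin of energies and structures is OrbMol v2, which is a neural network potential. Gas-phase electronic energy is meant, measured from the separate molecules.

I take the ring bonds now. The ring shows C2-C5 at 1.39 Å at the reactant end of the path and C6-C2 measuring 1.40 Å at the path's start. Next I read C2-C5 measuring 1.41 Å at the saddle and C6-C2 measuring 1.42 Å at the saddle. Then I note C2-C5 measuring 1.50 Å at the product end and C6-C2 measuring 1.51 Å at the end of the path.

What about the energy of the whole step? I write down a reaction energy of -24.5 kcal/mol between the separated, relaxed molecules of both sides.

How high is the climb? The methyl radical meets a barrier of 4.2 kcal/mol. The blind guess of 6.5 kcal/mol for the barrier came out 2.3 kcal/mol too high. The path started from a single starting conformer.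

One bond remains, the new one. The drawn product gives C2-C1 of length 1.55 Å in the path's last minimum. The saddle point gives a C2-C1 separation of 2.25 Å at the transition state. The forecast of 2.28 Å for C2-C1 was 0.03 Å too long. The potential was trained to match ωB97M-V/def2-TZVPD. One shift fitted to DFT on like steps raised the energy of the separated reactants by four tenths of a kcal/mol.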